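What happens to the bonds in this ring closure, and how far is its barrier corrected?

Start with the drawing and with the groups at the reacting atoms: `CO/[C:9](=[N:6]\C)[N-:8][N+:3]#[C:4]C(F)F>>CO[c:9]1[n:6](C)[c:4](C(F)F)[n:3][n:8]1`.

The step drawn here, read from left to right, is a ring closure of an N-imidoyl nitrile imine to a 4H-1,2,4-triazole.

C4 carries the difluoromethyl group and is triply bonded to N3, which bears the positive charge. N6, the other reacting atom, carries a methyl group and is double-bonded to C9. C9 also holds the methoxy group, and its third neighbour is N8, which bears the negative charge and is bonded to N3. N6, C9, N8, N3 and C4 form an open chain, with N6 and C4 at its two ends.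

The new bond is C4-N6, and it closes the ring. C9-N6 drops to a single bond, N8-C9 rises to a double bond, and the triple bond C4-N3 becomes a double bond. The product is a neutral five-membered ring with three nitrogens and two carbons. In it, N6 bears three single bonds, to C4, C9 and its methyl group.

The class here is one where one molecule passes through the saddle point; the barriers stand above the reactant at its lowest located minimum, and B3LYP-D3(BJ)/def2-SVP, gas phase, supplied energies, geometries and harmonic frequencies.

The zero-point energy is the vibrational energy left at absolute zero; the saddle point's share less the starting point's is added to the electronic barrier.

For this step the calculation gives 6.2 kcal/mol in electronic energy and 5.8 kcal/mol with zero-point energy: its correction is -0.4 kcal/mol.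

-0.5 kcal/mol is the median correction over 65 of the class's steps, and -0.6 kcal/mol to -0.4 kcal/mol holds four in five of them; the step told here lies at the upper end of that range.

To estimate a further step of this class, take 0.5 kcal/mol off its electronic barrier and expect to be within 0.1 kcal/mol, as for at least four in five counted steps.

Here: 6.2 kcal/mol less 0.5 kcal/mol leaves 5.7 kcal/mol, against 5.8 kcal/mol computed: 0.1 kcal/mol apart, inside the margin.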